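`CC(C)[N:1]=[N+:4]=[N-:3].C[C:5]#[C:6]c1ncco1`

Two bonds have to be made in this step, N1-C5 and N3-C6: `CC(C)[N:1]=[N+:4]=[N-:3].C[C:5]#[C:6]c1ncco1>>CC(C)[n:1]1[n:4][n:3][c:6](-c2ncco2)[c:5]1C`

The step drawn here, read from left to right, is a 1,3-dipolar cycloaddition of an azide to an alkyne.

No bond has to break: N1-N4, N4-N3 and C5-C6 all stay, as bonds of the new ring. The azide brings N1, N4 and N3 in a row, with the isopropyl group on N1 and N3 at the free end of the chain. The alkyne brings C5, which carries the methyl group, and C6, which carries the oxazole ring. Read off the drawing, N1 goes onto the carbon with the methyl group and N3 onto the carbon with the oxazole ring, so N1, N4, N3, C6 and C5 close a triazole ring of five atoms. The isopropyl group, the methyl group and the oxazole ring take no part in the bond changes as drawn.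

Anyone planning this step wants to know what it costs and how the two new bonds share the work, and the drawing alone leaves both open, so the calculation comes in here. For the energies, unless something else is named, an energy here is an electronic energy at B3LYP-D3(BJ)/def2-SVP in the gas phase, and a barrier is counted from the complex of the two partners. For the bonds, by bond order is meant the Wiberg bond order in the IAO basis, by charge the IAO charge.

How high is the climb for this pair? The calculation puts it at a 21.5 kcal/mol barrier in electronic energy above the complex of the two partners at B3LYP-D3(BJ)/def2-SVP in the gas phase. Right beside it stands a 24.1 kcal/mol barrier in electronic energy above the complex of the two partners at ωB97M-V/def2-TZVP//B3LYP-D3(BJ)/def2-SVP in the gas phase.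

Where on the way does the transition state lie? The transition state lies at 30% of the stretch of the path in which the bonds change. The distances to read there are N1-C5 and N3-C6: at 30% of the stretch of the path in which the bonds change the electronic energy at B3LYP-D3(BJ)/def2-SVP in the gas phase is 21.5 kcal/mol above the complex of the two partners, with N1-C5 at 2.18 Å (bond order 0.27), N3-C6 at 2.24 Å (0.27).

How far have the bond changes come at that spot? Judged by how far the bond changes have come at the transition state, 21% on average (under 40% early, over 60% late), the transition state is early; the per cent of the stretch says where it lies on the way, which is another measure. Which of the two new bonds has come further? N1-C5 and N3-C6 are about equally far along at the transition state.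

And do N3-C6 and N1-C5 change one after the other, or in the same stretch of the path? Along the path N3-C6 and N1-C5 change together. Along the path the bonds change in one stage. Where does each of them reach the middle of its change? N1-C5 reaches half of its change at 56% of the stretch of the path in which the bonds change, and N3-C6 reaches half of its change at 55% of that stretch.

Then stay with N1-C5 and N3-C6: at 75% of the stretch of the path in which the bonds change the electronic energy at B3LYP-D3(BJ)/def2-SVP in the gas phase is 15.4 kcal/mol below the complex of the two partners, with N1-C5 at 1.68 Å (bond order 0.92), N3-C6 at 1.68 Å (0.94). At 75% of that stretch the path is not yet at its end: the energy there lies 54.7 kcal/mol above the minimum at the product end of the path. Across the step, the calculation gives a -70.1 kcal/mol reaction energy in electronic energy between the minima at the two ends of the path at B3LYP-D3(BJ)/def2-SVP in the gas phase.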